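In `c1ccc([N-:8][N+:1]#[CH:3])cc1.c1coc([C:5]#[N:7])n1>>c1ccc(-[n:8]2[n:1][cH:3][n:7][c:5]2-c2ncco2)cc1`, a phenyl ring stands on N8 of the one molecule, N1 lies next to N8, and C3 at the end of the chain carries one hydrogen and is triply bound to N1. As drawn, N8 bears a formal negative charge and N1 a formal positive charge. In the other molecule the cyano group, made up of C5 and N7, stands on a five-membered ring that contains one oxygen and one nitrogen, and the ring carbon bound to C5 lies between those two ring atoms. As drawn, from left to right, this step is a 1,3-dipolar cycloaddition of a nitrile imine to a nitrile. Two bonds form, C3-N7 and N8-C5. The product `c1ccc(-n2ncnc2-c2ncco2)cc1` has a new five-membered ring with three nitrogens in it.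

How high is the climb to the saddle point of this step? From which starting point is that climb counted, and how far does its value move when the level of theory is changed? Unless something else is named, an energy here is an electronic energy at ωB97M-V/def2-TZVP on geometries from B3LYP-D3(BJ)/def2-SVP in the gas phase, and a barrier is counted from the separated molecules. The step has a barrier of 7.4 kcal/mol in electronic energy above the separated molecules at ωB97M-V/def2-TZVP//B3LYP-D3(BJ)/def2-SVP in the gas phase.

The two molecules also meet in a complex at the reactant end of the path, and that minimum is a starting point of its own. From there the calculation finds a barrier of 14.6 kcal/mol in electronic energy above the complex of the two partners at ωB97M-V/def2-TZVP//B3LYP-D3(BJ)/def2-SVP in the gas phase. How far apart do the two zeros lie at the level of the geometries? Counted from the complex of the two partners the barrier in electronic energy at B3LYP-D3(BJ)/def2-SVP in the gas phase is 9.0 kcal/mol higher than counted from the separated molecules. The depth of the complex is no sharp number here: in a double-zeta basis close partners borrow each other's basis functions, and that lowers both the complex and the transition state by a few kcal/mol against the separated molecules.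

The next question concerns the level of theory, with every geometry held as it stands. With the saddle point and the minima on both sides kept as optimised at B3LYP-D3(BJ)/def2-SVP, the barrier in electronic energy above the separated molecules in the gas phase comes to 3.8 kcal/mol at B3LYP-D3(BJ)/def2-SVP, 7.6 kcal/mol at M06-2X/6-311+G(d,p), 3.3 kcal/mol at PBE0-D3(BJ)/def2-SVP, 9.3 kcal/mol at ωB97X-D/def2-TZVP and 7.4 kcal/mol at ωB97M-V/def2-TZVP. Each of the other levels can then be set beside the level of the geometries, one at a time. Set against B3LYP-D3(BJ)/def2-SVP, M06-2X/6-311+G(d,p)//B3LYP-D3(BJ)/def2-SVP raises the barrier, counted from the separated molecules, by 3.8 kcal/mol, both in electronic energy in the gas phase. Set against B3LYP-D3(BJ)/def2-SVP, PBE0-D3(BJ)/def2-SVP//B3LYP-D3(BJ)/def2-SVP moves the barrier, counted from the separated molecules, by 0.5 kcal/mol, which counts as about the same, both in electronic energy in the gas phase. Set against B3LYP-D3(BJ)/def2-SVP, ωB97X-D/def2-TZVP//B3LYP-D3(BJ)/def2-SVP raises the barrier, counted from the separated molecules, by 5.5 kcal/mol, both in electronic energy in the gas phase.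

The path ends at the product ring. The calculation has a -73.4 kcal/mol reaction energy in electronic energy between the minima at the two ends of the path at B3LYP-D3(BJ)/def2-SVP in the gas phase. The step shows a -78.5 kcal/mol reaction energy in electronic energy between the minima at the two ends of the path at ωB97M-V/def2-TZVP//B3LYP-D3(BJ)/def2-SVP in the gas phase.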